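Start with the drawing, and with what sits on or next to the reacting atoms: `O=[N+]([O-])c1cccc([C:7]([CH:9]=[C:4]=[O:3])=[O:1])c1.C[CH:10]=[O:2]>>C[C@H:10]1[O:1][C:7](c2cccc([N+](=O)[O-])c2)=[CH:9][C:4](=[O:3])[O:2]1`. The step drawn here, read from left to right, is a [4+2] cycloaddition of an alpha-oxoketene with a carbonyl compound to a 1,3-dioxin-4-one.

What do you see on the ketene side? C4 is the ketene carbon, doubly bonded to O3 and to C9. C9 carries one hydrogen and links C4 to C7. C7 is a ketone carbon: it holds O1 by a double bond and bears a phenyl ring, and that ring has a nitro group meta to C7. Read O1, C7, C9 and C4 as an open chain of four atoms: a double bond at each end, joined by the single bond C7-C9.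

And the partner? It is acetaldehyde. C10 carries a methyl group and one hydrogen, and it holds O2 by a double bond.

Which bonds have to change? Two bonds form, both between the two molecules: O1-C10 joins the ketone oxygen to the aldehyde carbon, and C4-O2 joins the ketene carbon to the aldehyde oxygen. Within the chain, O1-C7 drops to a single bond, C9-C4 drops to a single bond, and C7-C9 rises to a double bond. In the aldehyde, C10-O2 drops to a single bond.

What is new in `C[C@@H:10]1[O:2][C:4](=[O:3])[CH:9]=[C:7](c2cccc([N+](=O)[O-])c2)[O:1]1`? It has a six-membered ring of O1, C7, C9, C4, O2 and C10. C10 now bears two oxygens beside its methyl group and hydrogen, and the drawing gives it a defined configuration. C4 now bears O2 beside O3.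

The geometries come from B3LYP-D3(BJ)/def2-SVP; the barriers, electronic energies in the gas phase, count from the complex of the two partners. From the separated molecules this step's barrier at M06-2X/def2-TZVP reads 3.3 kcal/mol; they first bind to a complex 5.0 kcal/mol below them, and from that complex the barriers here are counted. -0.8 kcal/mol: by so much this step's barrier moves from M06-2X/def2-TZVP, 8.3 kcal/mol, to ωB97M-V/def2-TZVP, 7.5 kcal/mol. Eight of ten of the 248 steps of its class computed alike show a move between -1.5 kcal/mol and -0.7 kcal/mol, with a median of -1.1 kcal/mol: this step lies inside that span. Add the class's median to a barrier at M06-2X/def2-TZVP: in eight of ten or more of these steps the sum lay within 0.4 kcal/mol of the barrier at ωB97M-V/def2-TZVP; on a next step of the class allow for as much. For this step the sum is 7.2 kcal/mol and the barrier at ωB97M-V/def2-TZVP 7.5 kcal/mol: 0.3 kcal/mol apart, within the allowance; without the median added the miss is 0.8 kcal/mol; this step is one of the 248 steps counted.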